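Two bonds have to be made in `c1csc(/[CH:6]=[CH:4]/[CH:1]=[CH2:3])c1.CCOC(=O)[C:2]#[CH:8]>>CCOC(=O)[C:2]1=[CH:8][C@H:6](c2cccs2)[CH:4]=[CH:1][CH2:3]1`: C3-C2 and C6-C8. Which others change as you read the drawing from left to right? C3-C1 drops to a single bond, and so does C4-C6. C1-C4 rises to a double bond. C2-C8 drops to a double bond. Now walk round the product for yourself: C2, C8, C6, C4, C1, C3 and back to C2, a ring of six carbons. The ester group stands on C2, and the five-membered sulfur ring stands on C6.

What does the calculation start from? The saddle point and the minima on both sides were optimised at B3LYP-D3(BJ)/def2-SVP in the gas phase, and at the saddle point the reacting atoms form a ring of six atoms. Every other level you meet today is a single point on those geometries. As drawn, from left to right, this step is a Diels-Alder reaction with an alkyne as the dienophile. Turning an acyl group about its bond to the alkyne carbon can give more than one saddle point, and only one of them is given here, so its barrier is not shown to be the lowest; in a check of twelve reactions of ester and ketone alkynes (b3lyp-d3bj with def2-svp, three starts each, one group turned) two or three were found, the next about as high as the lowest on ten.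

Two questions are open for you now. How high is the barrier at the geometry's own level? And how far does that number differ from one level to the next? Keep one convention in mind from here on: unless the sentence names something else, read every energy as electronic energy at B3LYP-D3(BJ)/def2-SVP in the gas phase and every barrier as measured from the separated molecules. So what do the levels say? Level after level on the same structures (the saddle point and the minima on both sides, from B3LYP-D3(BJ)/def2-SVP), the barrier in electronic energy above the separated molecules in the gas phase reads 13.0 kcal/mol at B3LYP-D3(BJ)/def2-SVP, 21.8 kcal/mol at B3LYP/6-31G(d), 15.8 kcal/mol at B3LYP-D3(BJ)/def2-TZVP, 15.2 kcal/mol at M06-2X/6-31G(d), 13.1 kcal/mol at PBE0-D3(BJ)/def2-TZVP and 18.3 kcal/mol at ωB97X-D/6-311+G(d,p).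

And the energy of the whole step? You start from a reaction energy of -66.1 kcal/mol at B3LYP-D3(BJ)/def2-SVP in the gas phase, in electronic energy, between the separate, relaxed molecules of the two sides. Single points then give a reaction energy of -57.3 kcal/mol at B3LYP/6-31G(d)//B3LYP-D3(BJ)/def2-SVP in the gas phase, in electronic energy, between the separate, relaxed molecules of the two sides and a reaction energy of -57.7 kcal/mol at B3LYP-D3(BJ)/def2-TZVP//B3LYP-D3(BJ)/def2-SVP in the gas phase, in electronic energy, between the separate, relaxed molecules of the two sides. Next come a reaction energy of -69.6 kcal/mol at M06-2X/6-31G(d)//B3LYP-D3(BJ)/def2-SVP in the gas phase, in electronic energy, between the separate, relaxed molecules of the two sides and a reaction energy of -69.2 kcal/mol at PBE0-D3(BJ)/def2-TZVP//B3LYP-D3(BJ)/def2-SVP in the gas phase, in electronic energy, between the separate, relaxed molecules of the two sides. The remaining level gives a reaction energy of -66.9 kcal/mol at ωB97X-D/6-311+G(d,p)//B3LYP-D3(BJ)/def2-SVP in the gas phase, in electronic energy, between the separate, relaxed molecules of the two sides.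

Now go back to the barrier and hold each level against the geometry's own, in the same order as before. What do you find in the family of the geometry's own level? From B3LYP-D3(BJ)/def2-SVP to B3LYP/6-31G(d)//B3LYP-D3(BJ)/def2-SVP the barrier, counted from the separated molecules, rises by 8.8 kcal/mol; both barriers are in electronic energy in the gas phase. Then, from B3LYP-D3(BJ)/def2-SVP to B3LYP-D3(BJ)/def2-TZVP//B3LYP-D3(BJ)/def2-SVP the barrier, counted from the separated molecules, rises by 2.8 kcal/mol; both barriers are in electronic energy in the gas phase. And with a different name on the level? From B3LYP-D3(BJ)/def2-SVP to M06-2X/6-31G(d)//B3LYP-D3(BJ)/def2-SVP the barrier, counted from the separated molecules, rises by 2.2 kcal/mol; both barriers are in electronic energy in the gas phase. Next, from B3LYP-D3(BJ)/def2-SVP to PBE0-D3(BJ)/def2-TZVP//B3LYP-D3(BJ)/def2-SVP the barrier, counted from the separated molecules, moves by 0.1 kcal/mol: the two values count as about the same; both barriers are in electronic energy in the gas phase. Last, from B3LYP-D3(BJ)/def2-SVP to ωB97X-D/6-311+G(d,p)//B3LYP-D3(BJ)/def2-SVP the barrier, counted from the separated molecules, rises by 5.3 kcal/mol; both barriers are in electronic energy in the gas phase.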